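Read as drawn, `C1CC1[C:3]([CH:6]=[CH2:5])=[O:1].C1[CH:2]=[CH:9]1>>C1CC1[C:3]1=[CH:6][CH2:5][C@H:2]2C[C@H:9]2[O:1]1` places a cyclopropyl group on the carbonyl carbon C3 and a ring methylene between the two alkene carbons C2 and C9. As drawn, from left to right, this step is a hetero-Diels-Alder reaction of a heterodiene with an alkene.

The heterodiene is `[CH2:5]=[CH:6][C:3](=[O:1])C1CC1`: O1 is double-bonded to C3, C3 is singly bonded to C6, and C6 is double-bonded to the methylene end C5. This chain of four atoms carries one substituent beyond its hydrogens, the cyclopropyl group on C3, and the three-membered ring of that group stays intact in the product. The alkene is `[CH:9]1=[CH:2]C1`, a cyclopropene: C2 and C9 are double-bonded to each other, each carries one hydrogen, and both are joined to the same ring methylene, so the double bond is part of a three-membered ring.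

Two bonds form: C5-C2 joins the methylene end of the heterodiene to the alkene, and O1-C9 joins its oxygen to the other alkene carbon. No bond breaks. C6-C3 rises to a double bond. C5-C6 drops to a single bond, C3-O1 drops to a single bond, and C2-C9 drops to a single bond.

The product `[CH:6]1=[C:3](C2CC2)[O:1][C@@H:9]2C[C@@H:2]2[CH2:5]1` holds a new six-membered ring made of O1, C3, C6, C5, C2 and C9. In it, O1 bridges C3 and C9, and C3 keeps its cyclopropyl group. The three-membered ring of the alkene, now saturated, shares the C2-C9 bond with the new ring.

Barriers from the separated molecules, in electronic energy, in the gas phase, on geometries optimised at B3LYP-D3(BJ)/def2-SVP. From B3LYP-D3(BJ)/def2-SVP to ωB97M-V/def2-TZVP this step's barrier goes from 5.6 kcal/mol to 11.8 kcal/mol: by +6.2 kcal/mol. For that change the class's median is +7.1 kcal/mol over 153 steps computed alike; eight of ten lie between +6.2 kcal/mol and +8.0 kcal/mol; this step lies at the lower edge of that span. For a next step of this class computed alike: add the class's median to the barrier at B3LYP-D3(BJ)/def2-SVP and allow for 0.9 kcal/mol: so near the sum came to the barrier at ωB97M-V/def2-TZVP in eight of ten or more of these steps. This step's own sum, 12.7 kcal/mol, misses its barrier at ωB97M-V/def2-TZVP by 0.9 kcal/mol: within the allowance.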